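Start with what the forecaster could see, and what it could not. It had the two drawn structures, the list of bonds that change, the level, the medium and the question. It had no number from any calculation. You can put yourself in the same seat: here is the reactant, `c1ccc(O/[CH:8]=[CH:2]/[O:3][CH2:7][CH:4]=[CH2:1])cc1`, and here is the product, `c1ccc(O[C@H:8]([CH2:1][CH:4]=[CH2:7])[CH:2]=[O:3])cc1`.

What do the drawings alone tell you? Follow the chain of labelled atoms: C8, C2, O3, C7, C4, C1. C8-C1 forms. O3-C7 breaks. C2-O3 rises to a double bond, and you see it as the aldehyde group of the product. C7-C4 rises to a double bond too and becomes the terminal alkene. C8-C2 drops to a single bond, and C4-C1 drops to a single bond. The phenoxy group stands on C8, the carbon atom that takes the new bond. At the saddle point the reacting atoms form a ring of six atoms, in the chair shape.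

Now the forecast itself. The forecaster reasoned that the oxygen substituent on C8 would feed electron density into the vinyl ether part. It expected this to steady a separation of charge at the transition state, with the allyl part somewhat positive and the oxygen-bearing part somewhat negative. The barrier should therefore lie below that of the parent without the substituent, in the forecaster's view. It thought that a phenoxy group would be a weaker donor than an alkoxy group, so that the lowering should stay small. On the geometry, the forecaster argued that breaking should run ahead of forming. It expected a clearly stretched carbon-oxygen bond next to a carbon-carbon contact that would still be long. What about the position on the path? The forecaster reasoned that replacing an enol ether by a carbonyl group should release energy and would pull the saddle point toward the reactant side. It judged that the stretch of the breaking bond would balance this, and its guess was a central transition state.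

That is all one can do from the drawings, so let us open the calculation and go item by item, geometry first. The optimised saddle point has a single imaginary frequency of 393i cm-1. For the forming bond, you find a C8-C1 distance of 2.40 Å at the transition state. The forecast of 2.25 Å for C8-C1 is 0.15 Å shorter than the calculated value and counts as a hit. And the breaking bond? It begins with an O3-C7 distance of 1.42 Å at the reactant end of the path, and the saddle point shows an O3-C7 distance of 1.95 Å at the transition state. On this second length, the forecast of 1.92 Å for O3-C7 is 0.03 Å shorter than the calculated value and counts as a hit.

How high is the climb? A word on conventions before any energy: unless something else is named, an energy here is an electronic energy at PBE0-D3(BJ)/def2-TZVP on geometries from B3LYP-D3(BJ)/def2-SVP in the gas phase, and a barrier is counted from the reactant at its lowest located minimum. With that settled, the calculation arrives at a barrier in electronic energy above the reactant at its lowest located minimum at PBE0-D3(BJ)/def2-TZVP//B3LYP-D3(BJ)/def2-SVP in the gas phase that comes to 25.2 kcal/mol. As to this height, the blind forecast of 26.0 kcal/mol for the barrier in electronic energy above the reactant at its lowest located minimum at PBE0-D3(BJ)/def2-TZVP//B3LYP-D3(BJ)/def2-SVP in the gas phase lies 0.8 kcal/mol over the calculated value and counts as a hit. The other end of the path lies at a reaction energy in electronic energy between the separate, relaxed molecules of the two sides at PBE0-D3(BJ)/def2-TZVP//B3LYP-D3(BJ)/def2-SVP in the gas phase that comes to -19.4 kcal/mol.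

One question remains: where along the path does the saddle point sit? For that you need a measure of how far each bond has come, and one more convention: by bond order is meant the Wiberg bond order in the IAO basis, by charge the IAO charge, at B3LYP-D3(BJ)/def2-SVP. Take the new bond: C8-C1 stands at 28% of its change in bond order at the transition state. Take the old one: O3-C7 stands at 56% of its change in bond order. Put the two side by side, and on average the two forming and breaking bonds stand at 42% of their change in bond order. Concerning the position, the blind forecast that the transition state would be central holds: this is a central transition state.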